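`CS[C:9](=[S:5])[O:7][c:3]1ccccc1-c1ccc(F)cc1>>CS[C:9]([S:5][c:3]1ccccc1-c1ccc(F)cc1)=[O:7]`

`COc1cccc[c:3]1[O:7][C:9](SC)=[S:5]>>COc1cccc[c:3]1[S:5][C:9](SC)=[O:7]`

The two reactions shown share their class: either one, taken from left to right as drawn, is a 1,3 shift of an aryl group from oxygen to sulfur in O-aryl thiono compounds.

The single change between the two drawings is one group on the aryl ring: the 4-fluorophenyl member has a 4-fluorophenyl ring there, the methoxy member a methoxy group. On the left-hand side of each reaction, a benzene ring is bonded through C3 to O7, and O7 is bonded in turn to C9. C9 holds S5 by a double bond and also carries a methylthio group. The right-hand side of each reaction has the aryl ring on sulfur: in both members a new C3-S5 bond forms and the C3-O7 bond is lost. O7-C9 rises to a double bond and C9-S5 drops to a single bond, leaving C9 as a carbonyl carbon between S5 and the methylthio group.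

The changed group stands on none of the atoms whose bonds change, which are C3, O7, C9 and S5. It sits on the ring carbon next to C3, on both sides of each reaction. In the 4-fluorophenyl member, that ring carbon bears a second benzene ring through a carbon-carbon bond, and the fluorine stands at the para position of that second ring. In the methoxy member, the same ring carbon bears the oxygen of the methoxy group. On the left-hand side, C3 joins this neighbour to O7; on the right-hand side, C3 joins it to S5.

Only the level changes; the reaction energies stay electronic and in the gas phase; one definition serves both members: right-hand side less left-hand side, taken between the reactant and the product, each at its lowest located minimum; reactants and products keep the structures optimised at B3LYP-D3(BJ)/def2-SVP, at whichever level their energy is computed; lower means more negative or less positive, and a lower member is named only where the two differ by more than 1.0 kcal/mol.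

At B3LYP-D3(BJ)/def2-SVP the reaction energy of the 4-fluorophenyl member is -12.6 kcal/mol and that of the methoxy member -14.3 kcal/mol: a difference of 1.7 kcal/mol, and the methoxy member lies lower.

The 4-fluorophenyl member's reaction energy at B3LYP-D3(BJ)/def2-TZVP amounts to -14.7 kcal/mol, the methoxy member's to -16.5 kcal/mol: the methoxy member is lower in reaction energy by 1.8 kcal/mol.

The methoxy member's reaction energy less the 4-fluorophenyl member's equals the energy of an exchange on paper, in which the methoxy member's reaction runs forwards and the 4-fluorophenyl member's backwards.

The step from B3LYP-D3(BJ)/def2-SVP to B3LYP-D3(BJ)/def2-TZVP changes the reaction energy of the 4-fluorophenyl member by -2.1 kcal/mol and that of the methoxy member by -2.2 kcal/mol; the difference reads -1.7 kcal/mol at B3LYP-D3(BJ)/def2-SVP and -1.8 kcal/mol at B3LYP-D3(BJ)/def2-TZVP and so changes by 0.1 kcal/mol.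

The count for this class covers 160 pairs built from 145 reactions: by size, reaction energies shift by 2.4 kcal/mol in the median and differences change by 0.1 kcal/mol; eight in ten differences change by no more than 0.4 kcal/mol; for the 60 pairs that can be ranked at B3LYP-D3(BJ)/def2-SVP, the ranking at B3LYP-D3(BJ)/def2-TZVP is the same in 51, reversed in none and too close to call in 9; the pairs counted for the class include this pair.

In the case of one more pair from this class, take the difference as it stands at B3LYP-D3(BJ)/def2-SVP and use that value at B3LYP-D3(BJ)/def2-TZVP: eight pairs out of ten stay within 0.4 kcal/mol; of the 60 ranked pairs the ranking survives in 51; one reaction energy alone shifts by 2.4 kcal/mol in the median, at least double the 0.1 kcal/mol of a difference; the 0.4 kcal/mol reflects how the differences scatter, not how accurate either level is.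

This pair's own difference changes by 0.1 kcal/mol between the two settings, within the rule's 0.4 kcal/mol; and the methoxy member keeps the lower reaction energy from B3LYP-D3(BJ)/def2-SVP to B3LYP-D3(BJ)/def2-TZVP.

How often such an estimate holds was counted on some computed cases of the class; for further cases it may hold less often.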